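`COC[C:2]([O:8][CH2:3][CH:5]=[CH2:6])=[CH2:7]`

In this step a new bond C7-C6 forms between two methylene ends, and O8-C3 breaks at the ether oxygen. Four further bonds change order: C2-O8 rises to a double bond, C3-C5 rises to a double bond, C7-C2 drops to a single bond, and C5-C6 drops to a single bond. The starting material is the ether `C=CCOC(=C)COC`, labelled `COC[C:2]([O:8][CH2:3][CH:5]=[CH2:6])=[CH2:7]`. Its oxygen O8 links two carbon units. On one side stands C2, a carbon joined by a double bond to the methylene end C7. On the other side stands the methylene carbon C3, attached to C5, a carbon with one hydrogen, which is joined by a double bond to the methylene end C6. The one group on the reacting atoms is the methoxymethyl group on C2; C3, C5, C6 and C7 carry hydrogen alone. At the transition state, the reacting atoms C2, O8, C3, C5, C6 and C7 form a boat-shaped ring of six atoms. The product is the isomer `C=CCCC(=O)COC`, labelled `COC[C:2](=[O:8])[CH2:7][CH2:6][CH:5]=[CH2:3]`. It is a ketone: O8 is now the carbonyl oxygen on C2. The methoxymethyl group remains on C2 and therefore sits directly on the carbonyl carbon. The other substituent of C2 is an unbranched chain of four carbons, running through the methylene carbons C7 and C6 to C5 and ending at the methylene end C3. The double bond of the product lies at the end of this chain, between C5 and C3.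

As drawn, this reaction is a Claisen-type [3,3]-sigmatropic rearrangement of an allyl vinyl or allyl aryl ether, sulfide or amine; a card of that class is counted over 45 such reactions that we have computed ourselves, each with a path that joins its two ends; all of them are computed here along the path that passes through a boat-shaped saddle point, and start from an allyl vinyl ether with at most one group, at position 2. Energies are electronic energies at ωB97M-V/def2-TZVP//B3LYP-D3(BJ)/def2-SVP in the gas phase; a barrier counts from the minimum at the reactant end of the path. Eight of ten barriers of the card lie between 26.7 kcal/mol and 35.8 kcal/mol; the median is 33.2 kcal/mol. As an estimate for a member left out, the median of the others has a mean absolute error of 2.0 kcal/mol; for 62% of the members it lies within two kcal/mol. Left out in its turn, this reaction is given 33.1 kcal/mol. Its calculated barrier is 33.8 kcal/mol. Against the card's middle eight tenths this barrier lies inside the span. The estimate missed by 0.7 kcal/mol, too low; that is smaller than the card's mean error of 2.0 kcal/mol. At the saddle point, C7-C6 measures 2.39 Å to 2.53 Å in eight of ten of the card's reactions, 2.40 Å by the card's estimate and 2.40 Å in the calculation; O8-C3 measures 1.92 Å to 1.97 Å in eight of ten of the card's reactions, 1.94 Å by the card's estimate and 1.94 Å in the calculation. The saddle point is central, judged by how far the bond changes have come.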